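A: Begin at the reactant end of the path, with every bond as drawn. The step is `CC(C)C[C:2]([C:1](C)=[C:7](C)[CH3:9])=[O:4]>>CC(C)C/[C:2](=[C:1](\C)[C:7](C)=[CH2:9])[OH:4]`.

B: Read me the left side. Which atoms matter?

A: C2 is the carbonyl carbon, double-bonded to O4, and it also carries a branched alkyl chain. C2 is joined to C1, and C1 is double-bonded to C7. C1 carries one methyl group. C7 carries two methyl groups, and one of them is C9, which holds H9.

B: And the right side of the drawing?

A: There the former H9 stands on O4. H9-C9 breaks and H9-O4 forms. Along the chain from C9 to O4, the drawing changes as well: C9-C7 rises to a double bond, C7-C1 drops to a single bond, C1-C2 rises to a double bond and C2-O4 drops to a single bond. The alkyl chain on C2 is drawn alike on both sides.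

B: What is the name of this step?

A: The step drawn here, read from left to right, is a [1,5] sigmatropic shift of hydrogen from a methyl group, cis to the carbonyl group, to the oxygen of an enone or enal, giving a dienol.

B: To follow it along the path we need energies and bond orders. What do those mean here?

A: Here the level is B3LYP-D3(BJ)/def2-SVP in the gas phase, energies are told in electronic energy and a barrier is measured from the minimum at the reactant end of the path, save where something else is named. By bond order is meant the Wiberg bond order in the IAO basis.

B: Then take H9. Which distances do we watch?

A: Look at H9 with its two neighbours, C9 and O4. 27% into the stretch of the path in which the bonds change, the electronic energy at B3LYP-D3(BJ)/def2-SVP in the gas phase stands at 17.0 kcal/mol above the minimum at the reactant end of the path; H9-O4 is 1.54 Å long (bond order 0.14), H9-C9 is 1.14 Å long (0.76).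

B: Where does the transition state lie?

A: 45% of the stretch of the path in which the bonds change lies before the transition state.

B: How high is it?

A: The calculation gives a 25.6 kcal/mol barrier above the minimum at the reactant end of the path, in electronic energy at B3LYP-D3(BJ)/def2-SVP in the gas phase. A second method on the same structures gives a 29.4 kcal/mol barrier above the minimum at the reactant end of the path, in electronic energy at ωB97M-V/def2-TZVP//B3LYP-D3(BJ)/def2-SVP in the gas phase.

B: How far have H9-C9 and H9-O4 changed at that saddle point?

A: At the transition state the two forming and breaking bonds stand, on average, at 54% of their change in bond order; under 40% counts as early and over 60% as late, so it is central; the per cent of the stretch measures something else, the place on the way. Along the path the bonds change in one stage.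

B: And on the product side of the saddle point, what do H9-O4 and H9-C9 look like?

A: 75% into the stretch of the path in which the bonds change, the electronic energy at B3LYP-D3(BJ)/def2-SVP in the gas phase stands at 17.0 kcal/mol above the minimum at the reactant end of the path; H9-O4 is 0.99 Å long (bond order 0.72), H9-C9 is 1.72 Å long (0.11). The point at 75% of that stretch is not the path's end: its energy stands 7.0 kcal/mol above the minimum at the product end of the path. The step as a whole has a 10.0 kcal/mol reaction energy between the minima at the two ends of the path, in electronic energy at B3LYP-D3(BJ)/def2-SVP in the gas phase.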